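`c1([NH2:1])[n:4][o:5][cH:3][cH:9]1`

Both reactants are five-membered rings that hold N4 and O5 side by side, with an exocyclic amino group, N1, on the ring carbon next to N4. The hydrogen member is `Nc1ccon1`, and its labelled reaction reads `c1([NH2:1])[n:4][o:5][cH:3][cH:9]1>>C1(=[CH:9][CH:3]=[O:5])[N-:4][NH2+:1]1`. The amino member is `N[c:9]1[cH:3][o:5][n:4]c1[NH2:1]`, and it gives `N[C:9]([CH:3]=[O:5])=C1[N-:4][NH2+:1]1`. As drawn, N1-N4 forms and N4-O5 breaks. The product holds a three-membered ring that contains both nitrogen atoms, and O5 stands in it as the oxygen of an aldehyde on C3.

The one change between the two reactions is the group on C9: a hydrogen atom in one member, a second amino group in the other. C9 gains and loses no bond to another atom. It is bonded to C3, which carries O5, and to the ring carbon that carries N1. The varied group thus stands two bonds away from O5 and from N1.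

The forecaster reasoned that an amino group on C9 would release electron density through C9 toward C3 and on to O5. It thought that this would ease the departure of O5 from N4. The forecaster argued that the same group would stabilise the product through conjugation with the new aldehyde, and that the transition state should share part of that stabilisation, but it was mistaken about the conjugation: an amino group on C9 can donate into the C=C bond, not into the C=O. The forecaster expected the amino member to have the lower barrier. It judged that the closing of the small ring would weigh on both members alike, and that the gap should therefore be clear without being enormous.

For the energies that follow, the level is ωB97X-D3/def2-TZVP in the gas phase and the energies are given in electronic energy, unless something else is named; a barrier is counted from the reactant as the data set optimised it. The energies at ωB97X-D3/def2-TZVP are those of the data set of Grambow, Pattanaik and Green; the set checked for each saddle point that the motion of the imaginary mode fits the bonds that change and reports no path followed down from any of them; bond orders, charges and any energy named at B3LYP-D3(BJ)/def2-SVP are ours, on the data set's geometries. On which member has which barrier: the blind forecast that the amino member would have the lower barrier does not hold: the barrier in electronic energy at ωB97X-D3/def2-TZVP in the gas phase (above the reactant as the data set optimised it) for the amino member, 61.3 kcal/mol, is higher than that for the hydrogen member, 59.5 kcal/mol. Set side by side, the barrier in electronic energy at ωB97X-D3/def2-TZVP in the gas phase (above the reactant as the data set optimised it) of the amino member lies 1.8 kcal/mol above that of the hydrogen member. The blind forecast of 4.0 kcal/mol for the gap by which the amino member would lie below the other, both barriers taken in electronic energy at ωB97X-D3/def2-TZVP in the gas phase (above the reactant as the data set optimised it), came out 5.8 kcal/mol too large.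

The two saddle points can now be set beside each other, bond by bond. For this purpose, by bond order is meant the Wiberg bond order in the IAO basis, by charge the IAO charge, at B3LYP-D3(BJ)/def2-SVP on the data set's geometries. The varied group stands as many bonds from N4 as from O5. The bond to ask about is N4-O5, set against N1-N4. In the calculation, at the transition state of the hydrogen member, N4-O5 is further along than N1-N4. Likewise, at the transition state of the amino member, O5-N4 is further along than N4-N1. As to where the saddle points stand between the two sides, the transition state is late in both members. Across the remaining descriptors, the two members are about the same in the mean share of their change in bond order that the two forming and breaking bonds have made, the charge on N1, the charge on N4, the charge on O5 and the synchronicity, all at the transition state.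

What remains is the product side. For the energy of the whole step, the reaction energy in electronic energy at ωB97X-D3/def2-TZVP in the gas phase (between the two sides as the data set optimised them) for the hydrogen member, 49.4 kcal/mol, is lower than that for the amino member, 51.0 kcal/mol. At this level, and counted from the reactant, the guess that the amino group on C9 would stabilise the product does not hold.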